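`C[N:5]([C:1](C1CC1)=[O:4])[Si:3](C)(C)C>>C/[N:5]=[C:1](\C1CC1)[O:4][Si:3](C)(C)C`

`C[N:5]([CH:1]=[O:4])[Si:3](C)(C)C>>C/[N:5]=[CH:1]/[O:4][Si:3](C)(C)C`

Taken from left to right as drawn, each of the two reactions is a 1,3-shift of a silyl group from nitrogen to oxygen.

The two structures differ in one group: the cyclopropyl member carries a cyclopropyl ring on C1, and the hydrogen member carries a hydrogen atom there. On the left-hand side of each reaction stands an amide: C1 is double-bonded to O4 and single-bonded to N5, and N5 bears the trimethylsilyl group through Si3. On the right-hand side stands a silyl imidate, an isomer of the left-hand side: C1 is double-bonded to N5 and single-bonded to O4, and the trimethylsilyl group is attached to O4 through Si3. The bond changes are common to both reactions. The Si3-O4 bond is new on the right-hand side, and the Si3-N5 bond is gone. N5-C1 rises to a double bond, and C1-O4 drops to a single bond. The varied group sits directly on C1 on both sides, and in the cyclopropyl member it is attached through one ring carbon. C1 is itself an atom whose bonds change, and it is bonded to both O4 and N5. The atom attached to C1 stands two bonds from O4 and from N5, and three bonds from Si3.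

Lower means further towards the negative; at 1.0 kcal/mol or less apart, two reaction energies are too close to call; the structures of reactants and products were optimised once, at B3LYP-D3(BJ)/def2-SVP, and both levels use them; the reaction energies compared are electronic ones, for the gas phase; both reaction energies are defined alike: the difference between the reactant and the product, each at its lowest located minimum, with the left-hand side subtracted. At M06-2X/def2-TZVP, 2.7 kcal/mol is computed as the reaction energy of the cyclopropyl member, 0.9 kcal/mol as that of the hydrogen member; the hydrogen member's reaction energy is the lower of the two, by 1.8 kcal/mol. Taken at ωB97M-V/def2-TZVP, the reaction energy is 3.4 kcal/mol in the cyclopropyl member's case and 1.6 kcal/mol in the hydrogen member's: the hydrogen member is lower in reaction energy by 1.8 kcal/mol. On paper, the hydrogen member's reaction forwards and the cyclopropyl member's backwards add up to an exchange, whose energy is the hydrogen member's reaction energy less the cyclopropyl member's. Putting ωB97M-V/def2-TZVP in place of M06-2X/def2-TZVP shifts the cyclopropyl member's reaction energy by +0.7 kcal/mol and the hydrogen member's by +0.7 kcal/mol: the difference stays at -1.8 kcal/mol, the same to the tenth. The count for this class covers 244 pairs built from 171 reactions: one reaction energy shifts by 0.9 kcal/mol and a pair's difference by 0.1 kcal/mol (median sizes); in eight pairs out of ten the difference changes by 0.4 kcal/mol at most; a lower member can be named at M06-2X/def2-TZVP in 109 pairs: at ωB97M-V/def2-TZVP the same member is lower in 93, the other in none, and the call is too close in 16; the pairs counted for the class include this pair. Looking ahead to the next pair of this class, no correction is applied: the difference at M06-2X/def2-TZVP is taken over at ωB97M-V/def2-TZVP, and eight times out of ten that misses by 0.4 kcal/mol or less; the lower member stays the lower in 93 of 109 pairs that can be ranked; a difference changes by 0.1 kcal/mol in the median, a reaction energy on its own shifts by 0.9 kcal/mol: at least twice as much; the accuracy of either level is not what these counts test. The rule holds exactly here: the difference is the same to the tenth at both settings; the hydrogen member stays the lower member, at M06-2X/def2-TZVP and at ωB97M-V/def2-TZVP.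

How often such an estimate holds was counted on some computed cases of the class; for further cases it may hold less often.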